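Question: for the step `C[C:3]1(O)[C:5](=[CH2:8])C=N[CH:2]1[NH2:4]>>[H]\[N:4]=[CH:2]/N=C\[C:5]([CH3:8])=[C:3](/C)O`, how high is the barrier at each of three levels of theory, all on the structures from one optimisation, and what shift separates each of the other levels from the level of those structures?

Answer: the bond C8-H4 has to form, and the bonds N4-H4 and C3-C2 have to break. The reactant has a five-membered ring in which C3 carries a methyl and a hydroxyl group, C5 carries the exocyclic methylene carbon C8, and C2 carries the amino nitrogen N4. Breaking C3-C2 opens this ring, so the product is an open chain. H4 passes from N4 to C8, which ends up as a methyl group. C2-N4 rises to a double bond, C3-C5 rises to a double bond, and C8-C5 drops to a single bond. At the saddle point the reacting atoms H4, N4, C2, C3, C5 and C8 form a ring of six atoms.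

The saddle point and the minima on both sides were optimised at B3LYP-D3(BJ)/def2-SVP, and every other level is a single point on those structures. Two questions stay open. What height does each level give for this saddle point? What energy separates the two minima at each level?

What follows is electronic energy at B3LYP-D3(BJ)/def2-SVP in the gas phase wherever nothing else is named, with each barrier counted from the minimum at the reactant end of the path. For the saddle point, the calculation starts from a 61.4 kcal/mol barrier in electronic energy above the minimum at the reactant end of the path at B3LYP-D3(BJ)/def2-SVP in the gas phase. Keeping the basis set of that level, the next name is B3LYP/def2-SVP, and the step there has a 63.5 kcal/mol barrier in electronic energy above the minimum at the reactant end of the path at B3LYP/def2-SVP//B3LYP-D3(BJ)/def2-SVP in the gas phase. Another functional and another basis set come with the last name, where the step has a 69.7 kcal/mol barrier in electronic energy above the minimum at the reactant end of the path at ωB97M-V/def2-TZVP//B3LYP-D3(BJ)/def2-SVP in the gas phase.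

The two minima come next, in the same order of levels. The step as drawn has an 8.8 kcal/mol reaction energy in electronic energy between the minima at the two ends of the path at B3LYP-D3(BJ)/def2-SVP in the gas phase. The single point with the same basis set yields an 8.2 kcal/mol reaction energy in electronic energy between the minima at the two ends of the path at B3LYP/def2-SVP//B3LYP-D3(BJ)/def2-SVP in the gas phase. The last single point yields a 13.7 kcal/mol reaction energy in electronic energy between the minima at the two ends of the path at ωB97M-V/def2-TZVP//B3LYP-D3(BJ)/def2-SVP in the gas phase.

What remains is the shift of the barrier against the level of the structures, again in that order. For the same basis set, going from B3LYP-D3(BJ)/def2-SVP to B3LYP/def2-SVP//B3LYP-D3(BJ)/def2-SVP, in electronic energy in the gas phase, raises the barrier, counted from the minimum at the reactant end of the path, by 2.0 kcal/mol. For the last pair of functional and basis set, going from B3LYP-D3(BJ)/def2-SVP to ωB97M-V/def2-TZVP//B3LYP-D3(BJ)/def2-SVP, in electronic energy in the gas phase, raises the barrier, counted from the minimum at the reactant end of the path, by 8.3 kcal/mol.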